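`[c:5]1(-[c:12]2[cH:7]ccc[c:11]2[Br:2])[c:9]([cH:10]cc[cH:4]1)/[CH:8]=[N:1]/Nc1c(cncc1Cl)Cl`
`CC(C)c1c[cH:15][c:16](-[n:21]2[cH:22]cc3c(C)cc([n:18][c:20]23)C)[c:23](c1)[Br:17]`

The part that moves is the single bond joining two aromatic rings: C5-C12 in case A, `[c:5]1(-[c:12]2[cH:7]ccc[c:11]2[Br:2])[c:9]([cH:10]cc[cH:4]1)/[CH:8]=[N:1]/Nc1c(cncc1Cl)Cl`, and N21-C16 in case B, `CC(C)c1c[cH:15][c:16](-[n:21]2[cH:22]cc3c(C)cc([n:18][c:20]23)C)[c:23](c1)[Br:17]`. In each the step is a rotation around the bond linking two aromatic rings, through the plane. Both axes have the same kind of end, a six-membered all-carbon ring carrying a bromine on one flank of the axis and a hydrogen on the other. A neural network potential named OrbMol v2 gave both energies and geometries. The other end is where the drawings part. In case A it is a second six-membered all-carbon ring, attached by carbon, and its flank carbon C9 carries a chain that runs through C8 and two nitrogens to a pyridine ring with two chlorines. In case B it is a five-membered ring, attached by its nitrogen N21 and fused to a six-membered ring that holds N18 and two methyl groups; the ring carrying the bromine also bears an isopropyl group.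

Take case A first. Of the four atoms beside the axis of case A, C9 bears an alkene or imine carbon, C4 bears a hydrogen, C11 bears a bromine and C7 bears a hydrogen. During the turn, one ring sweeps through the plane of the other, and the flanks meet in pairs. At the top of the barrier C9 of case A faces C7 and C4 faces C11. The twist of one ring against the other of case A reads 5° at the top of the barrier, against about 70° in the starting form and about 70° in the final form. The torsion angle C9-C5-C12-C11 of case A measures 173° at the top of the barrier. H8 sits on C8 and H7 on C7, while H4 sits on C4 and Br2 on C11, and these are the atoms to follow at the crossing. Where C9 of case A passes C7, H8···H7 closes to 2.02 Å at the top of the barrier, and where C4 of case A passes C11, the nearest approach is H4···Br2 at 2.34 Å. C5-C12 of case A reads 1.51 Å at the top of the barrier, against 1.49 Å in the starting form and 1.49 Å in the final form, and the angle C5-C12-C7 of case A is 119° at all three points. A turn about C8-C9 of case A comes with the motion.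

Case B runs through the same sequence with a different set of neighbours. Of the four atoms beside the axis of case B, C20 belongs to a fused ring, C22 bears a hydrogen, C23 bears a bromine and C15 bears a hydrogen. At the top of the barrier C20 of case B faces C15 and C22 faces C23. The twist about N21-C16 of case B is about 60° in the starting form, 0° at the top of the barrier and about 60° in the final form. The torsion C20-N21-C16-C23 of case B is 180° at the top of the barrier. Here the fused side brings the ring nitrogen N18, bonded to C20, to the crossing, where case A brought the hydrogen on C8; on the bromine side the partner is H22 on C22. Where C20 of case B passes C15, the nearest approach is N18···H15 at 2.01 Å, and where C22 of case B passes C23, H22···Br17 closes to 2.35 Å at the top of the barrier. N21-C16 of case B goes from 1.42 Å in the starting form to 1.43 Å at the top of the barrier and to 1.42 Å in the final form. At the top of the barrier the angle C22-N21-C16 of case B comes to 127°; it is 126° in the starting form and 126° in the final form.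

With the geometries read, the energies follow. Gas-phase electronic energy is meant, measured from the starting form. The path of case A crosses a saddle point 21.6 kcal/mol above the start for case A, and that of case B crosses a saddle point 9.6 kcal/mol above the start for case B. One starting conformer of each molecule was followed. The end of case A lies at 0.3 kcal/mol against the start, which counts as level. The potential stands in for ωB97M-V/def2-TZVPD. End minus start of case B comes to 0.0 kcal/mol, and the two count as level. Each molecule has a single computed saddle point here, and more may exist. Set side by side, the two crossings stand as follows. Case A has the higher barrier, 12.0 kcal/mol above that of case B. Each axis has its own atoms and flanking groups, and each molecule has its own remote substituents. These are different molecules, so a gap in barrier need not come from the axis alone.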